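`O=C(C1CC[C:5](=[O+:6][O-:2])CC1)C(F)(F)F`

The bonds to watch are C5-O2 and C5-O6 in `O=C(C1CC[C:5](=[O+:6][O-:2])CC1)C(F)(F)F>>O=C(C1CC[C:5]2(CC1)[O:6][O:2]2)C(F)(F)F`. The step drawn here, read from left to right, is a closure of a carbonyl oxide to a dioxirane. The reactant is built on a ring of six carbons. C5 is one of those ring carbons, and its two ring neighbours are methylene carbons. It carries a double bond to O6, and O6 is singly bonded to the terminal oxygen O2. As drawn, O6 bears a formal positive charge and O2 a formal negative charge, and the molecule has no net charge. At the opposite ring position stands a carbon that bears one hydrogen and a ketone carbonyl, and the other side of that ketone is a trifluoromethyl group. C5 has no hydrogen on it. On the way to the product, C5-O2 forms, and nothing has to break outright: C5-O6 drops to a single bond. The new bond closes a three-membered ring of C5, O6 and O2, and that ring shares C5 with the carbocycle as a spiro centre. C5 now bears two oxygens and two ring carbons, and both formal charges are gone. Geometries from B3LYP-D3(BJ)/def2-SVP; on them electronic energies in the gas phase, barriers from the reactant at its lowest located minimum. This step's barrier reads 25.3 kcal/mol at B3LYP/def2-SVP and 24.4 kcal/mol at B3LYP-D3(BJ)/def2-SVP, a move by -0.9 kcal/mol. In its class the 32 steps computed alike have a median move of 0.0 kcal/mol; eight of ten of those steps lie between -0.9 kcal/mol and +0.3 kcal/mol: this step lies at the lower edge of that span. The class's median move is small, 0.0 kcal/mol, so it is the allowance that counts; what carries over to a next step computed alike is the barrier at B3LYP/def2-SVP plus the class's median, with an allowance of 0.9 kcal/mol, as an estimate of the barrier at B3LYP-D3(BJ)/def2-SVP: among the steps counted the allowance covered eight of ten or more. If nothing is added, this step's barrier at B3LYP/def2-SVP is 0.9 kcal/mol off the one at B3LYP-D3(BJ)/def2-SVP; counting the median in, the sum is 25.3 kcal/mol, the distance 0.9 kcal/mol: within the allowance. This step does not belong to the 32 steps counted.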